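`C[C@H:6](c1ccoc1)[OH:4].C1C[C:2](=[O:8])C1`

C6 carries a methyl group, a furan ring, the hydroxyl group O4-H4 and the hydrogen H6. C2 is the carbonyl carbon of a four-membered ring, with O8 on it and a ring methylene group on either side. The reaction as drawn is `C[C@H:6](c1ccoc1)[OH:4].C1C[C:2](=[O:8])C1>>C[C:6](c1ccoc1)=[O:4].C1C[CH:2]([OH:8])C1`. As drawn, from left to right, this step is an uncatalysed transfer of two hydrogens from an alcohol to a carbonyl group. H6 moves from C6 to C2, and H4 moves from O4 to O8. C6-H6 and O4-H4 break, H6-C2 and H4-O8 form, C6-O4 rises to a double bond and C2-O8 drops to a single bond.

The forecaster pictured both transfers in one concerted step. The forecaster reasoned that the step should be slow with no metal to hold the two oxygens and polarise the carbonyl. It reasoned that the hydride would leave a carbon with only modest activation. The furan ring and the methyl group were expected to help only a little at C6. The forecaster thought that C2 in its four-membered ring should take up the hydride with little penalty. For the balance between the two sides, the forecaster reasoned that much of the bond bookkeeping should cancel. It reasoned that conjugation with the furan ring should stabilise the new ketone at C6. The forecaster argued that a tetrahedral C2 should ease the four-membered ring. The forecaster concluded that the step should run downhill.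

What follows is electronic energy at ωB97M-V/def2-TZVP on geometries from B3LYP-D3(BJ)/def2-SVP in the gas phase, with each barrier counted from the separated molecules, wherever nothing else is named. The saddle point of this transfer comes out with a 26.9 kcal/mol barrier at ωB97M-V/def2-TZVP//B3LYP-D3(BJ)/def2-SVP in the gas phase, in electronic energy, above the separated molecules. The blind forecast of 38.0 kcal/mol for the barrier in electronic energy above the separated molecules at ωB97M-V/def2-TZVP//B3LYP-D3(BJ)/def2-SVP in the gas phase lies 11.1 kcal/mol over the calculated value.

The choice of functional and basis set comes next: the barrier in electronic energy above the separated molecules in the gas phase, always with the saddle point and the minima on both sides as optimised at B3LYP-D3(BJ)/def2-SVP, comes to 17.7 kcal/mol at B3LYP-D3(BJ)/def2-SVP, 27.4 kcal/mol at B3LYP/6-31G(d), 19.3 kcal/mol at PBE0-D3(BJ)/def2-TZVP, 21.4 kcal/mol at ωB97X-D/def2-SVP and 26.9 kcal/mol at ωB97M-V/def2-TZVP. Three of these levels can be set against the level of the geometries. With B3LYP-D3(BJ)/def2-SVP as the reference, B3LYP/6-31G(d)//B3LYP-D3(BJ)/def2-SVP gives a barrier, counted from the separated molecules, that is 9.7 kcal/mol higher, in electronic energy in the gas phase. In the second comparison, with B3LYP-D3(BJ)/def2-SVP as the reference, PBE0-D3(BJ)/def2-TZVP//B3LYP-D3(BJ)/def2-SVP gives a barrier, counted from the separated molecules, that is 1.6 kcal/mol higher, in electronic energy in the gas phase. In the third, with B3LYP-D3(BJ)/def2-SVP as the reference, ωB97X-D/def2-SVP//B3LYP-D3(BJ)/def2-SVP gives a barrier, counted from the separated molecules, that is 3.7 kcal/mol higher, in electronic energy in the gas phase.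

There remains the question of where the step leads. The calculation gives a -2.0 kcal/mol reaction energy at ωB97M-V/def2-TZVP//B3LYP-D3(BJ)/def2-SVP in the gas phase, in electronic energy, between the separate, relaxed molecules of the two sides. The blind forecast of -6.0 kcal/mol for the reaction energy in electronic energy between the separate, relaxed molecules of the two sides at ωB97M-V/def2-TZVP//B3LYP-D3(BJ)/def2-SVP in the gas phase lies 4.0 kcal/mol under the calculated value. The path has a -1.1 kcal/mol reaction energy at ωB97M-V/def2-TZVP//B3LYP-D3(BJ)/def2-SVP in the gas phase, in electronic energy, between the minima at the two ends of the path. It also has a -3.7 kcal/mol reaction energy at B3LYP-D3(BJ)/def2-SVP in the gas phase, in electronic energy, between the minima at the two ends of the path.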